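`COC(=O)[N-:4]/[N+:6](C)=[N:1]/C.N#CC[CH:5]=[CH2:3]`

The bonds to be made are N1-C3 and N4-C5, and the bonds that lose their double character are N1-N6 and C3-C5, all in the drawn reaction `COC(=O)[N-:4]/[N+:6](C)=[N:1]/C.N#CC[CH:5]=[CH2:3]>>COC(=O)[N:4]1[N:6](C)[N:1](C)[CH2:3][C@H:5]1CC#N`. The step drawn here, read from left to right, is a 1,3-dipolar cycloaddition of an azimine to an alkene.

The azimine `C/[N:1]=[N+:6](\C)[N-:4]C(=O)OC` is an open chain of three nitrogen atoms. N4, at one end of the chain, carries the formal negative charge and a methoxycarbonyl group. N6, in the middle, carries the formal positive charge and a methyl group. N1, at the other end, carries a methyl group and is joined to N6 by a double bond. The alkene `[CH2:3]=[CH:5]CC#N` has its double bond at the end of the chain: C3 is the unsubstituted methylene end, and C5 carries the cyanomethyl group.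

The methyl-bearing end of the nitrogen chain joins the methylene end of the alkene, and the end with the methoxycarbonyl group joins the carbon with the cyanomethyl group. N1-N6 drops to a single bond, and C3-C5 drops to a single bond. The drawn product `COC(=O)[N:4]1[C@H:5](CC#N)[CH2:3][N:1](C)[N:6]1C` is a saturated ring of five atoms, three nitrogens in a row and two carbons, and it has no formal charges. C5 is a stereocentre in the product, drawn with one configuration.

The class is one in which two molecules become one; both reaction energies are differences between the separate, relaxed molecules of the two sides, product side less reactant side; a single level serves throughout, B3LYP-D3(BJ)/def2-SVP in the gas phase, for geometries and harmonic frequencies too; 298.15 K, every species an ideal gas at 1 atm. This step has an electronic reaction energy of -47.9 kcal/mol; in free energy it stands at -29.9 kcal/mol: a correction of +18.0 kcal/mol. By itself the entropy term is +14.5 kcal/mol: of two molecules' translation and rotation only one molecule's is left in the product; beside the entropy term stands +3.5 kcal/mol of zero-point energy and thermal enthalpy. Over all 22,021 computed steps in which two molecules become one, whatever their class, none larger than 28 non-hydrogen atoms, the corrections have their median at +18.1 kcal/mol; +16.1 kcal/mol to +19.7 kcal/mol holds four in five; where no class is known, add 18.1 kcal/mol to the electronic reaction energy and keep a margin of 2.0 kcal/mol. The margin is too narrow for some kinds of joining, though, whose correction is only about 15 kcal/mol. Counting this class alone, 232 steps give a median correction of +19.0 kcal/mol, four in five between +17.4 kcal/mol and +19.8 kcal/mol; this step lies inside that range. The reaction energy in free energy of a further step of this class is estimated by its electronic reaction energy plus 19.0 kcal/mol, the margin being 1.6 kcal/mol, as far as that range reaches from the median; what the margin covers is the correction's spread, not the error of a reaction energy. Here the rule by the count of molecules yields -29.8 kcal/mol and the calculation -29.9 kcal/mol: a gap of 0.1 kcal/mol, inside that rule's margin of 2.0 kcal/mol. With the class known, -47.9 kcal/mol plus 19.0 kcal/mol comes to -28.9 kcal/mol, which leaves 1.0 kcal/mol to the computed -29.9 kcal/mol, inside the class's margin of 1.6 kcal/mol; here the coarser rule comes nearer.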